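The reactant `C=[C:7](C)[CH:3](O)[CH:2](C)[NH2:8]` is a short chain whose reacting atoms lie next to one another. C7 is the inner carbon of an isopropenyl group: it carries a methyl group and a terminal methylene carbon, and it is bonded to C3. C3 bears the hydroxyl group and is joined to C2, which carries a methyl group and the amino nitrogen N8. The products are the enol `C/[CH:2]=[CH:3]/O` and the enamine `C=[C:7](C)[NH2:8]`. Reading one side against the other, C7-N8 forms, C3-C7 breaks and C2-N8 breaks, while C3-C2 rises to a double bond. The terminal double bond at C7 is drawn the same on both sides. At the transition state the reacting atoms C2, C3, C7 and N8 form a ring of four atoms.

From the structures alone, the forecaster reasoned that the terminal double bond would give no help and that the electrons would have to reorganise entirely within the four reacting atoms. It reasoned that such an arrangement should demand much bond stretching before anything is won back, so the barrier was expected to lie above those of ordinary pericyclic reactions. The forecaster thought that the hydroxyl group on C3 and the substituents on C7 would offer some relief. The forecaster pictured the nitrogen bridging both carbons while the carbon-carbon bond is cut, so it expected the loss of the old carbon-nitrogen bond and the making of the new one to run in step. The forecaster judged that a symmetric bridged structure between closed-shell ends should sit near the middle of the path. It expected a single pass over one transition state with no plateau on the way.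

Two conventions are needed for what comes next. On the descriptors, charges are IAO charges and bond orders are Wiberg bond orders in the IAO basis. On the energies, what follows is electronic energy at B3LYP-D3(BJ)/def2-SVP in the gas phase wherever nothing else is named, with each barrier counted from the minimum at the reactant end of the path.

The place to look at the start of the path is the contact between N8 and C7, set against the two bonds that will be given up. In the calculation, 25% into the stretch of the path in which the bonds change, the electronic energy at B3LYP-D3(BJ)/def2-SVP in the gas phase stands at 55.4 kcal/mol above the minimum at the reactant end of the path; C7-N8 is 1.70 Å long (bond order 0.59), C3-C7 is 1.61 Å long (0.87), C2-N8 is 1.53 Å long (0.92). The half-way marks of the three bonds locate each of them separately: C7-N8 is half changed at 25% of the stretch of the path in which the bonds change, C2-N8 is half changed at 53% of that stretch, and C3-C7 is half changed at 64% of that stretch. As to the sequence of the two bonds at nitrogen, the blind forecast that the two bonds would change together along the path does not hold: along the path C7-N8 changes before C2-N8.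

Where does the top of the path lie? The computed profile shows that the transition state lies at 54% of the stretch of the path in which the bonds change. The blind forecast that the transition state would be central holds: judged by how far the bond changes have come, the transition state is central. The climb to that point amounts to a barrier in electronic energy above the minimum at the reactant end of the path at B3LYP-D3(BJ)/def2-SVP in the gas phase that comes to 71.3 kcal/mol. A single-point refinement on the same geometry yields a barrier in electronic energy above the minimum at the reactant end of the path at ωB97M-V/def2-TZVP//B3LYP-D3(BJ)/def2-SVP in the gas phase that comes to 77.2 kcal/mol. For the height of the barrier, the blind forecast of 62.0 kcal/mol for the barrier in electronic energy above the minimum at the reactant end of the path at B3LYP-D3(BJ)/def2-SVP in the gas phase came out 9.3 kcal/mol too low.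

What the profile looks like as a whole is the remaining question about its form: the blind forecast that the path would run in one stage holds: the path has a single stage.

Beyond the top, the things to look at are the separation of C3 from C7 and of C2 from N8, and the bond that N8 now has to C7. Close to the product end, 98% into the stretch of the path in which the bonds change, the electronic energy at B3LYP-D3(BJ)/def2-SVP in the gas phase stands at 33.3 kcal/mol above the minimum at the reactant end of the path; C7-N8 is 1.43 Å long (bond order 1.06), C3-C7 is 2.46 Å long (0.05), C2-N8 is 2.49 Å long (0.02).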